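Start with the two molecules as they go in, each still whole. On one side is the diazo compound `COC(=O)C(=[N+]=[N-])C(C)=O`, which with its labels reads `COC(=O)[C:3](C(C)=O)=[N+:5]=[N-:6]`. Its diazo carbon, C3, carries an ester group and an acetyl group. C3 is joined to N5, and N5 to the terminal nitrogen N6. Formal charges sit on that unit: plus on N5, minus on N6. On the other side is the alkyne `C#CC(F)(F)F`, labelled `FC(F)(F)[C:1]#[CH:4]`, with a trifluoromethyl group on C1 and a lone hydrogen on C4. It carries no formal charges.

The step drawn here, read from left to right, is a 1,3-dipolar cycloaddition of a diazo compound to an alkyne.

What has to happen can be read straight from the drawing. Two bonds form. C3-C4 joins the diazo carbon to the alkyne carbon that holds the hydrogen, and N6-C1 joins the terminal nitrogen to the alkyne carbon that holds the trifluoromethyl group. That fixes which ends meet. C3-N5 drops to a single bond, and C4-C1 drops to a double bond. N5-N6 is drawn with a double bond in both structures, so the drawing alone says nothing about it.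

The product is `COC(=O)[C@:3]1(C(C)=O)[CH:4]=[C:1](C(F)(F)F)[N:6]=[N:5]1`, a five-membered ring of C3, N5, N6, C1 and C4. Every atom of both molecules ends up in it, so there is no by-product to deal with, and both nitrogens stay in the ring. The formal charges are gone. C3 now has four neighbours: the ester carbon, the acetyl carbon, N5 and C4.

For someone planning this reaction, three things are open. How high is the pass between the two ends? Where on the path does the transition state lie? And do the bonds change together or one after the other?

Two conventions cover everything that comes next. Bond orders are Wiberg bond orders in the IAO basis. Barriers are counted from the complex of the two partners; unless something else is named they are given in electronic energy, in the gas phase, at B3LYP-D3(BJ)/def2-SVP.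

The first thing to look at is the pair of gaps where a new bond has to appear, one between the diazo carbon and C4, the other between the terminal nitrogen and C1. At 3% of the stretch of the path in which the bonds change the electronic energy at B3LYP-D3(BJ)/def2-SVP in the gas phase is 13.2 kcal/mol above the complex of the two partners, with C3-C4 at 2.54 Å (bond order 0.07), N6-C1 at 2.58 Å (0.05).

Next comes the top of the pass, and the question of where it sits. The transition state lies at 36% of the stretch of the path in which the bonds change. The climb comes out as a 21.3 kcal/mol barrier in electronic energy above the complex of the two partners at B3LYP-D3(BJ)/def2-SVP in the gas phase, next to a 23.2 kcal/mol barrier in electronic energy above the complex of the two partners at ωB97M-V/def2-TZVP//B3LYP-D3(BJ)/def2-SVP in the gas phase. Judged by how far the bond changes have come, the transition state is early.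

That leaves the question of sequence, and each new bond has its own mark on the path. For the bond at the diazo carbon, C3-C4 reaches half of its change at 48% of the stretch of the path in which the bonds change. For the bond at the terminal nitrogen, N6-C1 reaches half of its change at 55% of that stretch. Along the path the bonds change in one stage.

On the other side of the pass, look again at the same two new bonds. At 96% of the stretch of the path in which the bonds change the electronic energy at B3LYP-D3(BJ)/def2-SVP in the gas phase is 22.6 kcal/mol below the complex of the two partners, with C3-C4 at 1.55 Å (bond order 0.97), N6-C1 at 1.54 Å (0.99). At 96% of that stretch the path is not yet at its end: the energy there lies 15.4 kcal/mol above the minimum at the product end of the path. The calculation gives a -38.0 kcal/mol reaction energy in electronic energy between the minima at the two ends of the path at B3LYP-D3(BJ)/def2-SVP in the gas phase.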